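`N#CC/[CH:5]=[CH:6]/[CH2:9][B:3](Cl)Cl>>N#CC[C@H:5]([CH:6]=[CH2:9])[B:3](Cl)Cl`

`Cl[B:3](Cl)[CH2:9]/[CH:6]=[CH:5]/C1CCC1>>Cl[B:3](Cl)[C@@H:5](C1CCC1)[CH:6]=[CH2:9]`

The two reactions drawn here belong to one class: read from left to right, each is a 1,3-borotropic shift of an allylboron compound.

The single change between the two structures is one group: a cyanomethyl group in the cyanomethyl member, a cyclobutyl group in the cyclobutyl member. The cyanomethyl group is a methylene unit bearing a cyano group; the cyclobutyl group is a saturated ring of four carbon atoms. That group sits on C5, an atom that gains a bond. Each reactant holds an allyl unit of three carbon atoms: C9 is a methylene carbon bonded to the boron atom B3, C6 lies between C9 and C5, and C6 and C5 share a trans double bond. B3 bears two chlorine atoms and keeps both. In both reactions, B3-C5 forms and B3-C9 breaks, so boron passes from one end of the allyl unit to the other. C9-C6 rises to a double bond, and C6-C5 drops to a single bond. Neither the cyano group nor the cyclobutyl ring holds a bond that forms or breaks. Each product is a vinyl compound with C9 as its terminal methylene carbon, and C5 is a stereocentre bearing hydrogen, boron, the vinyl group and the varied group.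

The two barriers have the same kind of zero: the reactant at its lowest located minimum; the level B3LYP-D3(BJ)/def2-SVP and the gas phase apply to every barrier here; both kinds of energy are computed on one set of geometries, optimised at B3LYP-D3(BJ)/def2-SVP, with the harmonic frequencies from there; at 1.0 kcal/mol or less a gap counts as too close to call; 298.15 K and 1 atm, ideal gas, are the conditions of the free energies. In electronic energy the calculation gives 24.7 kcal/mol for the cyanomethyl member and 23.8 kcal/mol for the cyclobutyl member; at 0.9 kcal/mol apart the two are too close to call. The cyanomethyl member comes to a barrier of 26.9 kcal/mol in free energy, the cyclobutyl member to one of 25.5 kcal/mol: the two lie 1.4 kcal/mol apart, and the cyclobutyl member has the lower barrier. Between electronic energy and free energy the two barriers move by +2.2 kcal/mol (the cyanomethyl member) and +1.7 kcal/mol (the cyclobutyl member); with its sign, as the cyclobutyl member's barrier less the cyanomethyl member's, the gap reads -0.9 kcal/mol and then -1.4 kcal/mol: a move of 0.5 kcal/mol. Taking the counted pairs of the class together, 130 pairs of 95 reactions, by size, the median move is 2.2 kcal/mol for a barrier and 0.5 kcal/mol for a gap, and eight gaps of ten move by 0.9 kcal/mol or less; taken over the 88 pairs whose gap is called in electronic energy: the same order in free energy in 82, the other order in none, too close to call in 6; this pair is one of those counted. Turning to a further pair of the class, the estimate of the gap in free energy is the gap in electronic energy, to within 0.9 kcal/mol in eight cases of ten; the barriers themselves move at least twice as far: 2.2 kcal/mol in the median against 0.5 kcal/mol; how true the harmonic treatment is lies outside these numbers. This pair's own move of the gap, 0.5 kcal/mol, lies within the 0.9 kcal/mol that covers eight cases of ten; and an order that cannot be called in electronic energy is called in free energy: the lower barrier is the cyclobutyl member's.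

How often such an estimate holds was counted on some computed cases of the class; for further cases it may hold less often.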